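Which bonds have to be made and which broken in `[CH:7]#[N+:6][CH2-:9].FC(F)(F)OC[C:3]#[CH:2]>>FC(F)(F)OC[C:3]1=[CH:2][CH2:9][N:6]=[CH:7]1`? The step drawn here, read from left to right, is a 1,3-dipolar cycloaddition of a nitrile ylide to an alkyne. Two bonds form, C7-C3 and C9-C2, and the drawing has none that breaks. What is the ylide? It is `[CH:7]#[N+:6][CH2-:9]`, a chain of three heavy atoms: C7 carries one hydrogen and a triple bond to N6, N6 carries the formal positive charge, and C9 is a methylene end with the formal negative charge. And the alkyne? It is `FC(F)(F)OC[C:3]#[CH:2]`, with a triple bond between C2 and C3. C2 is the terminal carbon and carries one hydrogen; C3 carries a methylene group whose oxygen holds the trifluoromethyl group. What is new in `FC(F)(F)OC[C:3]1=[CH:2][CH2:9][N:6]=[CH:7]1`? A five-membered ring of C3, C2, C9, N6 and C7, in which neither N6 nor C9 carries a formal charge. C3-C2 is now a double bond, and N6 and C7 are joined by a double bond as well. C9 is a ring methylene between C2 and N6, and C3 bears its side chain beside its two ring bonds. Counted from the separated molecules: electronic energies, gas phase, geometries from B3LYP-D3(BJ)/def2-SVP throughout. +2.3 kcal/mol: by so much this step's barrier moves from B3LYP-D3(BJ)/def2-SVP, 2.9 kcal/mol, to ωB97M-V/def2-TZVP, 5.2 kcal/mol. Its class, 143 steps computed alike, has a median of +2.8 kcal/mol for that change, with eight of ten from +2.2 kcal/mol to +3.5 kcal/mol: this step lies inside that span. For a next step of this class computed alike, add the class's median to its barrier at B3LYP-D3(BJ)/def2-SVP and allow 0.7 kcal/mol either way for the barrier at ωB97M-V/def2-TZVP: the sum lay that near in eight of ten or more of the steps counted. With nothing added this step's barriers at B3LYP-D3(BJ)/def2-SVP and at ωB97M-V/def2-TZVP lie 2.3 kcal/mol apart; adding the median gives 5.7 kcal/mol and leaves 0.5 kcal/mol: within the allowance. The 143 steps counted include this step.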